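`C[N:3]1[CH2:6][C@:9](C)(c2ccc(Br)cc2)[C:1]1=O`

Two bonds have to break, C9-C1 and C6-N3, and the whole change is drawn here: `C[N:3]1[CH2:6][C@:9](C)(c2ccc(Br)cc2)[C:1]1=O>>C[N:3]=[C:1]=O.C[C:9](c1ccc(Br)cc1)=[CH2:6]`. Once both are gone, C9-C6 rises to a double bond and N3-C1 rises to a double bond. As drawn, from left to right, this step is a [2+2] cycloreversion of a beta-lactam to an alkene and an isocyanate.

What sits on these atoms? The starting material is a four-membered ring. N3 carries a methyl group, C1 carries the carbonyl oxygen, C6 is a methylene, and C9 holds a methyl group and a bromophenyl group. Two questions come straight from the drawing. Does anything stop between the ring and the two products? And how far has each breaking bond gone at the top of the path?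

On the opening question, the path runs in one stage. That leaves one saddle point to look at. The path starts with C9-C1 at 1.56 Å at the reactant end of the path and C6-N3 at 1.46 Å. The optimised saddle point has C9-C1 at 1.95 Å and C6-N3 at 2.17 Å at the transition state.

Lengths alone give only part of the story, so bond orders come next. By bond order is meant the Wiberg bond order in the IAO basis, by charge the IAO charge, at B3LYP-D3(BJ)/def2-SVP. The bond order of C9-C1 at the transition state, 0.40, is larger than that of C6-N3, 0.28. In terms of progress, C9-C1 has made 55% of its change in bond order at the transition state, and C6-N3 has made 72% of its change in bond order. C6-N3 is further along than C9-C1 at the transition state. The two bonds headed for double-bond status stand at a C9-C6 bond order of 1.32 at the transition state and an N3-C1 bond order of 1.53. Where between the ring and the products does this structure lie? The saddle point is late.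

What happens to the charge on N3, the atom that loses its bond to C6? The calculation has -0.19 e on N3 at the reactant end of the path, and then -0.40 e on N3 at the transition state.

Now the cost, which is what a synthetic chemist wants to know. The level is ωB97M-V/def2-TZVP//B3LYP-D3(BJ)/def2-SVP in the gas phase, the energies are given in free energy (harmonic, 1 atm) and a barrier is counted from the reactant at its lowest located minimum, unless something else is named. The climb from the ring to the saddle point comes out as a barrier of 56.1 kcal/mol at ωB97M-V/def2-TZVP//B3LYP-D3(BJ)/def2-SVP in the gas phase, in free energy (harmonic, 1 atm), above the reactant at its lowest located minimum.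

Does a surrounding medium move that figure? Going from the gas phase to the SMD (solvation model based on density) continuum model of acetonitrile at B3LYP-D3(BJ)/def2-SVP, in electronic energy, moves the barrier, counted from the reactant at its lowest located minimum, by 0.8 kcal/mol: the two values count as about the same.

Where does the step end? The computed balance is a reaction energy of 0.0 kcal/mol at ωB97M-V/def2-TZVP//B3LYP-D3(BJ)/def2-SVP in the gas phase, in free energy (harmonic, 1 atm), between the separate, relaxed molecules of the two sides.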